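`C[CH2:2][S:9][S@:8](C1CC1)=[O:1]`

Let us start at the board with the drawing. C2 carries a methyl group and two hydrogens, one of them H2, and it is bonded to S9. S9 is bonded to S8, and S8 bears a cyclopropyl group and O1, drawn as a double bond to oxygen. So a hydrogen on the carbon next to the sulfur chain, and an oxygen separated from that carbon by two sulfur atoms, are the groups we have to watch.

The step as drawn is `C[CH2:2][S:9][S@:8](C1CC1)=[O:1]>>C[CH:2]=[S:9].C1CC1[S:8][OH:1]`. Reading across, H2 passes from C2 to O1: H2-O1 forms, H2-C2 breaks and S9-S8 breaks. Meanwhile C2-S9 rises to a double bond and S8-O1 drops to a single bond. C2 and S9 leave as one molecule, and S8 takes O1, H2 and the cyclopropyl group with it as the other. The step drawn here, read from left to right, is a syn elimination of a thiosulfinate over five centres, giving a thiocarbonyl compound and a sulfenic acid. At the saddle point the reacting atoms C2, H2, O1, S8 and S9 form a ring of five atoms.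

How high does that saddle point stand above the reactant, and how far does the number differ from one level to another? We have the saddle point and the minima on both sides optimised at B3LYP-D3(BJ)/def2-SVP, and every other level here is a single point on those geometries. The setting, unless another is named: electronic energy, B3LYP-D3(BJ)/def2-SVP, the gas phase, with a barrier measured from the reactant at its lowest located minimum.

We take the shifts one at a time. We begin with M06-2X/6-311+G(d,p): in electronic energy in the gas phase, the change from B3LYP-D3(BJ)/def2-SVP to M06-2X/6-311+G(d,p)//B3LYP-D3(BJ)/def2-SVP raises the barrier, counted from the reactant at its lowest located minimum, by 4.2 kcal/mol. Then we turn to ωB97X-D/6-311+G(d,p): in electronic energy in the gas phase, the change from B3LYP-D3(BJ)/def2-SVP to ωB97X-D/6-311+G(d,p)//B3LYP-D3(BJ)/def2-SVP raises the barrier, counted from the reactant at its lowest located minimum, by 5.8 kcal/mol.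

So what does the climb itself amount to, level by level? The barrier in electronic energy above the reactant at its lowest located minimum in the gas phase, always with the saddle point and the minima on both sides as optimised at B3LYP-D3(BJ)/def2-SVP, comes to 18.7 kcal/mol at B3LYP-D3(BJ)/def2-SVP, 22.9 kcal/mol at M06-2X/6-311+G(d,p) and 24.5 kcal/mol at ωB97X-D/6-311+G(d,p).

That leaves the two ends of the step, with `CCS[S@@](=O)C1CC1` on one side and `CC=S` and `OSC1CC1` apart from each other on the other. How do they stand at each level? For the two separated products, the calculation arrives at a 17.2 kcal/mol reaction energy in electronic energy between the separate, relaxed molecules of the two sides at B3LYP-D3(BJ)/def2-SVP in the gas phase. Next on the board comes a 10.8 kcal/mol reaction energy in electronic energy between the separate, relaxed molecules of the two sides at M06-2X/6-311+G(d,p)//B3LYP-D3(BJ)/def2-SVP in the gas phase. We close the column with an 11.4 kcal/mol reaction energy in electronic energy between the separate, relaxed molecules of the two sides at ωB97X-D/6-311+G(d,p)//B3LYP-D3(BJ)/def2-SVP in the gas phase. Outside that comparison, ωB97M-V/def2-TZVP, which benchmarks usually find more accurate, gives this step a barrier of 31.4 kcal/mol and a reaction energy of +21.8 kcal/mol on the same geometries.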